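`CCC(=O)/[CH:6]=[CH:2]/[CH:3]=[CH:9]\[CH:10]=[C:5]=[O:7]`

A: Start with the chain as drawn. The propanoyl group sits on C6 at one end, and at the other end C5 is the ketene carbon, double-bonded to O7 and C10. The step as drawn is `CCC(=O)/[CH:6]=[CH:2]/[CH:3]=[CH:9]\[CH:10]=[C:5]=[O:7]>>CCC(=O)[C@@H:6]1[CH:2]=[CH:3][CH:9]=[CH:10][C:5]1=[O:7]`.

B: What kind of step is that?

A: As drawn, from left to right, this step is a six-electron ring closure of a dienylketene to a cyclohexa-2,4-dienone.

B: And which bonds change?

A: C5-C6 forms, and a six-membered ring closes. C2-C6, C9-C3 and C5-C10 each drop to a single bond, while C3-C2 and C10-C9 each rise to a double bond.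

B: What would one expect for the climb?

A: The forecaster reasoned that C5 would be electrophilic and that the chain would need to bend only modestly before bonding began. It thought that the ketene would make the closure especially easy. The propanoyl carbonyl on C6 was expected to cost little and to offer no extra stabilization.

B: And for the whole step?

A: The forecaster reasoned that turning the ketene carbon-oxygen double bond into a normal ketone would be strongly favorable. It reasoned that trading a carbon-carbon pi bond for a sigma bond would be favorable too. Loss of conjugation at C6 and the conjugation of the reactant were expected to stand against this. It judged that the closure would be clearly downhill.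

B: So how high is the saddle point?

A: Barriers are counted from the reactant at its lowest located minimum; unless something else is named they are given in electronic energy, in the gas phase, at ωB97M-V/def2-TZVP//B3LYP-D3(BJ)/def2-SVP. The calculation gives the closure a barrier of 13.5 kcal/mol in electronic energy above the reactant at its lowest located minimum at ωB97M-V/def2-TZVP//B3LYP-D3(BJ)/def2-SVP in the gas phase. The blind forecast of 11.0 kcal/mol for the barrier in electronic energy above the reactant at its lowest located minimum at ωB97M-V/def2-TZVP//B3LYP-D3(BJ)/def2-SVP in the gas phase lies 2.5 kcal/mol under the calculated value.

B: Now change the kind of energy.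

A: Zero-point energy is the vibrational energy that a molecule retains even in its lowest vibrational state. With it the step has a barrier of 13.3 kcal/mol in electronic energy with zero-point energy above the reactant at its lowest located minimum at ωB97M-V/def2-TZVP//B3LYP-D3(BJ)/def2-SVP in the gas phase. In enthalpy it has a barrier of 12.5 kcal/mol in enthalpy above the reactant at its lowest located minimum at ωB97M-V/def2-TZVP//B3LYP-D3(BJ)/def2-SVP in the gas phase. The harmonic treatment then yields a barrier of 14.9 kcal/mol in free energy (harmonic, 1 atm) above the reactant at its lowest located minimum at ωB97M-V/def2-TZVP//B3LYP-D3(BJ)/def2-SVP in the gas phase.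

B: And the low modes?

A: The treatment after Grimme yields a barrier of 14.4 kcal/mol in free energy (low modes after Grimme, 1 atm) above the reactant at its lowest located minimum at ωB97M-V/def2-TZVP//B3LYP-D3(BJ)/def2-SVP in the gas phase.

B: The standard state?

A: The molar state yields a barrier of 14.9 kcal/mol in free energy (harmonic, 1 M) above the reactant at its lowest located minimum at ωB97M-V/def2-TZVP//B3LYP-D3(BJ)/def2-SVP in the gas phase in the harmonic treatment. With the low modes after Grimme it yields a barrier of 14.4 kcal/mol in free energy (low modes after Grimme, 1 M) above the reactant at its lowest located minimum at ωB97M-V/def2-TZVP//B3LYP-D3(BJ)/def2-SVP in the gas phase.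

B: Keep the geometries and change the method.

A: The barrier in electronic energy above the reactant at its lowest located minimum in the gas phase, always with the saddle point and the minima on both sides as optimised at B3LYP-D3(BJ)/def2-SVP, comes to 10.8 kcal/mol at B3LYP-D3(BJ)/def2-SVP, 13.8 kcal/mol at B3LYP/6-31G(d), 10.2 kcal/mol at PBE0-D3(BJ)/def2-SVP and 13.5 kcal/mol at ωB97M-V/def2-TZVP. Measured from the geometry's own level, the two shifts are these. In electronic energy in the gas phase, the change from B3LYP-D3(BJ)/def2-SVP to B3LYP/6-31G(d)//B3LYP-D3(BJ)/def2-SVP raises the barrier, counted from the reactant at its lowest located minimum, by 3.0 kcal/mol. In electronic energy in the gas phase, the change from B3LYP-D3(BJ)/def2-SVP to PBE0-D3(BJ)/def2-SVP//B3LYP-D3(BJ)/def2-SVP moves the barrier, counted from the reactant at its lowest located minimum, by 0.6 kcal/mol, which counts as about the same.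

B: And a solvent, last of all?

A: Going from the gas phase to a conductor-like polarizable continuum model of acetonitrile at B3LYP-D3(BJ)/def2-SVP, in electronic energy, moves the barrier, counted from the reactant at its lowest located minimum, by 0.8 kcal/mol, which counts as about the same. Going from the gas phase to the SMD (solvation model based on density) continuum model of acetonitrile at B3LYP-D3(BJ)/def2-SVP, in electronic energy, moves the barrier, counted from the reactant at its lowest located minimum, by 0.7 kcal/mol, which counts as about the same. Going from the gas phase to a conductor-like polarizable continuum model of toluene at B3LYP-D3(BJ)/def2-SVP, in electronic energy, moves the barrier, counted from the reactant at its lowest located minimum, by 0.5 kcal/mol, which counts as about the same. Going from the gas phase to the SMD (solvation model based on density) continuum model of toluene at B3LYP-D3(BJ)/def2-SVP, in electronic energy, moves the barrier, counted from the reactant at its lowest located minimum, by 0.4 kcal/mol, which counts as about the same.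

B: Where does the step lead?

A: The closure has a reaction energy of -23.5 kcal/mol in electronic energy between the minima at the two ends of the path at B3LYP-D3(BJ)/def2-SVP in the gas phase. It also has a reaction energy of -25.1 kcal/mol in electronic energy between the minima at the two ends of the path at ωB97M-V/def2-TZVP//B3LYP-D3(BJ)/def2-SVP in the gas phase. The step further shows a reaction energy of -20.6 kcal/mol in electronic energy between the separate, relaxed molecules of the two sides at ωB97M-V/def2-TZVP//B3LYP-D3(BJ)/def2-SVP in the gas phase. The blind forecast of -24.0 kcal/mol for the reaction energy in electronic energy between the separate, relaxed molecules of the two sides at ωB97M-V/def2-TZVP//B3LYP-D3(BJ)/def2-SVP in the gas phase lies 3.4 kcal/mol under the calculated value.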